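Let us start with what the drawing tells us. We have `N#CO[C@@H:10]([CH:7]=[CH2:9])[O:4][c:2]1[cH:11][cH:8][cH:12][cH:6][cH:3]1` on the board. C10 is the busy carbon: it carries a cyanate group through oxygen, the vinyl group made of C7 and C9, and the ether oxygen O4, which in turn sits on C2 of a phenyl ring. Next to C2 in that six-membered ring stands C11, an unsubstituted ring carbon bearing hydrogen. C9 is a terminal methylene end.

Now we follow the chain: C11, C2, O4, C10, C7, C9. Those atoms are all the step needs. C11-C9 forms and O4-C10 breaks. Around them the drawn bonds shift: C2-O4 rises to a double bond and C10-C7 rises to a double bond, while C7-C9 drops to a single bond. What comes out is `N#CO/[CH:10]=[CH:7]/[CH2:9][C@H:11]1[C:2](=[O:4])[CH:3]=[CH:6][CH:12]=[CH:8]1`, a cyclohexadienone with a ring carbonyl at C2, a saturated C11 holding the new side chain, and the cyanate group now on an alkene carbon. The benzene ring as drawn is gone in the product.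

At the saddle point the reacting atoms take up a chair. The geometries, meaning this saddle point and the minima on both sides of it, are optimised at B3LYP-D3(BJ)/def2-SVP; each other level we bring in is a single point on those structures.

So here are our questions. How high is the barrier at the geometry's own level? What does each other level give for it? And how uneven are the two sides in energy?

For the bookkeeping, energies are given in electronic energy at B3LYP-D3(BJ)/def2-SVP in the gas phase, unless something else is named, and a barrier is counted from the reactant at its lowest located minimum. For the climb to the chair we obtain a 36.8 kcal/mol barrier in electronic energy above the reactant at its lowest located minimum at B3LYP-D3(BJ)/def2-SVP in the gas phase. With the same basis set we then have a 40.7 kcal/mol barrier in electronic energy above the reactant at its lowest located minimum at B3LYP/def2-SVP//B3LYP-D3(BJ)/def2-SVP in the gas phase. Next on the board is a 35.4 kcal/mol barrier in electronic energy above the reactant at its lowest located minimum at B3LYP-D3(BJ)/def2-TZVP//B3LYP-D3(BJ)/def2-SVP in the gas phase. After that stands a 37.9 kcal/mol barrier in electronic energy above the reactant at its lowest located minimum at PBE0-D3(BJ)/def2-TZVP//B3LYP-D3(BJ)/def2-SVP in the gas phase. Then we write a 44.6 kcal/mol barrier in electronic energy above the reactant at its lowest located minimum at M06-2X/6-31G(d)//B3LYP-D3(BJ)/def2-SVP in the gas phase. The remaining entry is a 44.3 kcal/mol barrier in electronic energy above the reactant at its lowest located minimum at ωB97X-D/def2-SVP//B3LYP-D3(BJ)/def2-SVP in the gas phase.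

Now the two sides of the step. The calculation finds a reaction energy in electronic energy between the separate, relaxed molecules of the two sides at B3LYP-D3(BJ)/def2-SVP in the gas phase that comes to 14.8 kcal/mol. Beside it we put a reaction energy in electronic energy between the separate, relaxed molecules of the two sides at B3LYP/def2-SVP//B3LYP-D3(BJ)/def2-SVP in the gas phase that comes to 16.1 kcal/mol. The third entry is a reaction energy in electronic energy between the separate, relaxed molecules of the two sides at B3LYP-D3(BJ)/def2-TZVP//B3LYP-D3(BJ)/def2-SVP in the gas phase that comes to 14.6 kcal/mol. Then there is a reaction energy in electronic energy between the separate, relaxed molecules of the two sides at PBE0-D3(BJ)/def2-TZVP//B3LYP-D3(BJ)/def2-SVP in the gas phase that comes to 13.9 kcal/mol. We continue with a reaction energy in electronic energy between the separate, relaxed molecules of the two sides at M06-2X/6-31G(d)//B3LYP-D3(BJ)/def2-SVP in the gas phase that comes to 17.0 kcal/mol. We close the column with a reaction energy in electronic energy between the separate, relaxed molecules of the two sides at ωB97X-D/def2-SVP//B3LYP-D3(BJ)/def2-SVP in the gas phase that comes to 13.4 kcal/mol.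

Finally the shifts in the barrier, in the same order of levels. Set against B3LYP-D3(BJ)/def2-SVP, B3LYP/def2-SVP//B3LYP-D3(BJ)/def2-SVP raises the barrier, counted from the reactant at its lowest located minimum, by 3.9 kcal/mol, both in electronic energy in the gas phase. Set against B3LYP-D3(BJ)/def2-SVP, B3LYP-D3(BJ)/def2-TZVP//B3LYP-D3(BJ)/def2-SVP lowers the barrier, counted from the reactant at its lowest located minimum, by 1.4 kcal/mol, both in electronic energy in the gas phase. Set against B3LYP-D3(BJ)/def2-SVP, PBE0-D3(BJ)/def2-TZVP//B3LYP-D3(BJ)/def2-SVP raises the barrier, counted from the reactant at its lowest located minimum, by 1.1 kcal/mol, both in electronic energy in the gas phase. Set against B3LYP-D3(BJ)/def2-SVP, M06-2X/6-31G(d)//B3LYP-D3(BJ)/def2-SVP raises the barrier, counted from the reactant at its lowest located minimum, by 7.8 kcal/mol, both in electronic energy in the gas phase. Set against B3LYP-D3(BJ)/def2-SVP, ωB97X-D/def2-SVP//B3LYP-D3(BJ)/def2-SVP raises the barrier, counted from the reactant at its lowest located minimum, by 7.5 kcal/mol, both in electronic energy in the gas phase.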